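One step lies on my page, and I read it from the drawing: `CC(=O)O/[C:9](=[CH:7]\CCC[CH:8]=[CH2:5])[CH:6]=[CH2:1]>>CC(=O)O[C:9]1=[CH:6][CH2:1][CH2:5][C@H:8]2CCC[C@H:7]21`.

The forecaster's opening thought on these structures was of a diene. The forecaster pictured that diene running from C1 through C6 and C9 to C7. It pictured the terminal alkene of C8 and C5 as the partner.

The step drawn here, read from left to right, is an intramolecular Diels-Alder reaction.

I check the drawing for myself. C9 carries the ester group through its oxygen. A tether of three methylene groups links C7 and C8. Two bonds form, C7-C8 and C1-C5. C9-C6 rises to a double bond. C7-C9, C6-C1 and C8-C5 each drop to a single bond. The product holds a five-membered ring fused to a six-membered ring. That is all I can read off the structures, so I go back to the forecaster's reasoning.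

The forecaster reasoned that the tether would force C7 and C8 close together. It reasoned that the ester oxygen on C9 would push electron density toward C7. To the forecaster, C7 would then be the more nucleophilic end of the diene. It judged that the internal carbon C8 would be the better partner for C7. The forecaster expected C7-C8 to be considerably shorter at the transition state, with C1-C5 lagging.

The height of the barrier came next. The forecaster judged it from the pairing of an oxygen-substituted diene with an unactivated alkene. It reasoned that the tether would lower the barrier somewhat. It expected a small further gain from the oxygen on the diene.

The last question was the position of the transition state. The forecaster pictured both forming bonds still stretched and the diene already starting to distort. It concluded that the transition state would lie roughly midway along the path, and called that central.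

Now I leave the structures and go to the calculation. I take the height of the climb.

Energies are given in electronic energy at PBE0-D3(BJ)/def2-TZVP//B3LYP-D3(BJ)/def2-SVP in the gas phase, unless something else is named, and a barrier is counted from the minimum at the reactant end of the path.

The climb comes out as an 18.1 kcal/mol barrier in electronic energy above the minimum at the reactant end of the path at PBE0-D3(BJ)/def2-TZVP//B3LYP-D3(BJ)/def2-SVP in the gas phase.

The blind forecast of 26.0 kcal/mol for the barrier in electronic energy above the minimum at the reactant end of the path at PBE0-D3(BJ)/def2-TZVP//B3LYP-D3(BJ)/def2-SVP in the gas phase lies 7.9 kcal/mol over the calculated value.

I move on to the energy of the whole step. I write down a reaction energy of -44.9 kcal/mol in electronic energy between the minima at the two ends of the path at PBE0-D3(BJ)/def2-TZVP//B3LYP-D3(BJ)/def2-SVP in the gas phase.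

Now the form of the path. The path runs in one stage. The saddle point carries a single imaginary frequency of 499i cm-1. The ring fusion there is cis.

I take the two new bonds one at a time, and I begin with the one that closes onto the tether. The optimised structure has C7-C8 measuring 2.35 Å at the transition state.

The forecast of 2.05 Å for C7-C8 is 0.30 Å shorter than the calculated value.

I go straight to the other new bond. Here I read C1-C5 measuring 2.16 Å.

The forecast of 2.45 Å for C1-C5 is 0.29 Å longer than the calculated value.

Side by side, C1-C5 at the transition state, 2.16 Å, is shorter than C7-C8, 2.35 Å. For scale I want the finished bonds as well. I note C7-C8 measuring 1.55 Å at the product end of the path and C1-C5 measuring 1.53 Å.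

Next I ask how the motion over the saddle point is shared. C7-C8 makes up 39% of the stretching of the two forming bonds in the imaginary mode, and C1-C5 makes up 61% of the stretching of the two forming bonds in the imaginary mode.

Lengths are done, and bond orders need a definition. By bond order is meant the Wiberg bond order in the IAO basis, by charge the IAO charge, at B3LYP-D3(BJ)/def2-SVP. For the forming bonds, the bond order of C1-C5 at the transition state, 0.41, is larger than that of C7-C8, 0.31. I turn that into progress. C7-C8 stands at 31% of its change in bond order at the transition state, and C1-C5 stands at 41% of its change in bond order. On average the two forming bonds stand at 36% of their change in bond order.

I also check the bonds that were there at the start. Across the diene I read a C9-C6 bond order of 1.35 at the transition state, a C7-C9 bond order of 1.47 and a C6-C1 bond order of 1.48. On the alkene side I find a C8-C5 bond order of 1.52. One further number joins the two forming bonds in a single measure, and the calculation reports a synchronicity of 0.87 at the transition state.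

Where does that put the saddle point on the path? The blind forecast that the transition state would be central does not hold: the transition state is early.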